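Two bonds change in `CCCCOc1cc(N2CCCNCCC2)c[n:6]c1.Fc1ccc([CH2:8][Br:9])cc1>>CCCCOc1cc(N2CCCNCCC2)c[n+:6]([CH2:8]c2ccc(F)cc2)c1.[Br-:9]`: N6-C8 forms and C8-Br9 breaks. The reaction is an SN2 attack on an alkyl halide by the ring nitrogen of a pyridine-type heteroarene. The substrate holds three nitrogen atoms, and the one that bonds to C8 is N6, the atom in the six-membered heteroaromatic ring. Both ring carbons beside N6 carry hydrogen. The butoxy group and the saturated eight-membered ring, with its two nitrogens, stand on the next carbons round the ring, one on each side. In the other partner, C8 is a methylene carbon between Br9 and a benzene ring, and the fluorine stands para to that methylene group. In the product, N6 carries a formal positive charge, C8 links the two rings, and Br9 is a bromide ion.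

Several questions are open. How long are the two bonds at the transition state, and how far has each one changed there? Which partner gives electrons? How high is the barrier?

The fluorobenzyl bromide has a C8-Br9 distance of 1.97 Å at the reactant end of the path. The saddle point has lengths of 1.97 Å for N6-C8 and 2.55 Å for C8-Br9 at the transition state, and the product has an N6-C8 distance of 1.49 Å at the product end of the path. For the bonding at the saddle point, charges and Wiberg bond orders are those of GFN2-xTB. The calculation finds a bond order of 0.36 for N6-C8 at the transition state and a bond order of 0.45 for C8-Br9. As for the electrons, the substrate has given up charge at the transition state, and the fluorobenzyl bromide has taken up charge at the transition state.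

That leaves the height of the barrier. Geometries and energies come from OrbMol v2, a neural network potential. Here, the measure is free energy (298 K, 1 atm, low modes after Grimme) in the gas phase, the zero the separated molecules, unless said otherwise. For this step the calculation gives a 33.0 kcal/mol barrier. Only one starting conformer was followed. The potential's training target was ωB97M-V/def2-TZVPD, which it reproduces approximately.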